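When people quote the barrier of this step, which number do they mean?

Let us start with the drawing, `C/[CH:3]=[N+:5](/C)[O-:4].CCC(=O)/[CH:8]=[CH:7]/C>>CCC(=O)[C@H:8]1[C@@H:3](C)[N:5](C)[O:4][C@@H:7]1C`. Read the groups off it. C3 carries a methyl group, and N5 beside it carries another. O4 stands on N5 with the formal negative charge. On the other partner, C8 carries the propanoyl group and C7 a methyl group. Two bonds form, C3-C8 and O4-C7. C8-C7 drops to a single bond, and so does C3-N5. The product as drawn holds a five-membered ring.

As drawn, from left to right, this step is a 1,3-dipolar cycloaddition of a nitrone to an alkene.

From the structures one would expect the ketone group to ease the climb by polarizing the alkene toward C8. That carbon should receive the nitrone carbon C3. The forecaster reasoned that substitution at the reacting carbons would temper the gain. The methyl group on C7 should add a penalty as O4 approaches. For the whole step, the forecaster expected a downhill result since two pi bonds would be traded for two single bonds. The forecaster thought that losing the nitrone's own stabilization would give back part of that. The new carbon-oxygen bond next to nitrogen should be relatively weak.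

Now for the calculation. The setting, unless another is named: electronic energy, ωB97M-V/def2-TZVP//B3LYP-D3(BJ)/def2-SVP, the gas phase, with a barrier measured from the separated molecules. The transition state computed for this step is the exo one. The calculation gives a 14.1 kcal/mol barrier at ωB97M-V/def2-TZVP//B3LYP-D3(BJ)/def2-SVP in the gas phase, in electronic energy, above the separated molecules. The blind forecast of 14.0 kcal/mol for the barrier in electronic energy above the separated molecules at ωB97M-V/def2-TZVP//B3LYP-D3(BJ)/def2-SVP in the gas phase was 0.1 kcal/mol too low, which counts as a hit.

A barrier needs a zero, and two partners offer two of them. One is the separated molecules; the other is the complex that the partners form. With that second zero, the saddle point has a 20.3 kcal/mol barrier at ωB97M-V/def2-TZVP//B3LYP-D3(BJ)/def2-SVP in the gas phase, in electronic energy, above the complex of the two partners. The geometry's own level shows the gap between the two zeros directly. Counted from the complex of the two partners the barrier in electronic energy at B3LYP-D3(BJ)/def2-SVP in the gas phase is 7.7 kcal/mol higher than counted from the separated molecules. One caution: in a basis of this size each partner borrows the other's basis functions once the two are close, which lowers the complex and the transition state by a few kcal/mol against the separated molecules (basis-set superposition).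

Next, keep the structures and change only the method. Level after level on the same structures (the saddle point and the minima on both sides, from B3LYP-D3(BJ)/def2-SVP), the barrier in electronic energy above the separated molecules in the gas phase reads 9.6 kcal/mol at B3LYP-D3(BJ)/def2-SVP, 20.1 kcal/mol at B3LYP/6-31G(d), 14.0 kcal/mol at ωB97X-D/6-311+G(d,p) and 14.1 kcal/mol at ωB97M-V/def2-TZVP. Now set two of these beside the geometry's own level. From B3LYP-D3(BJ)/def2-SVP to B3LYP/6-31G(d)//B3LYP-D3(BJ)/def2-SVP the barrier, counted from the separated molecules, rises by 10.5 kcal/mol; both barriers are in electronic energy in the gas phase. From B3LYP-D3(BJ)/def2-SVP to ωB97X-D/6-311+G(d,p)//B3LYP-D3(BJ)/def2-SVP the barrier, counted from the separated molecules, rises by 4.4 kcal/mol; both barriers are in electronic energy in the gas phase.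

Solvent is the last setting to vary. Going from the gas phase to a conductor-like polarizable continuum model of acetonitrile at B3LYP-D3(BJ)/def2-SVP, in electronic energy, raises the barrier, counted from the separated molecules, by 2.6 kcal/mol, and going from the gas phase to the SMD (solvation model based on density) continuum model of acetonitrile at B3LYP-D3(BJ)/def2-SVP, in electronic energy, raises the barrier, counted from the separated molecules, by 2.6 kcal/mol. Going from the gas phase to a conductor-like polarizable continuum model of toluene at B3LYP-D3(BJ)/def2-SVP, in electronic energy, raises the barrier, counted from the separated molecules, by 1.3 kcal/mol, and going from the gas phase to the SMD (solvation model based on density) continuum model of toluene at B3LYP-D3(BJ)/def2-SVP, in electronic energy, raises the barrier, counted from the separated molecules, by 2.3 kcal/mol.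

Finally, where does the step lead? The step has a -20.1 kcal/mol reaction energy at ωB97M-V/def2-TZVP//B3LYP-D3(BJ)/def2-SVP in the gas phase, in electronic energy, between the minima at the two ends of the path. The same path carries a -13.8 kcal/mol reaction energy at B3LYP-D3(BJ)/def2-SVP in the gas phase, in electronic energy, between the minima at the two ends of the path. The step also offers a -29.5 kcal/mol reaction energy at ωB97M-V/def2-TZVP//B3LYP-D3(BJ)/def2-SVP in the gas phase, in electronic energy, between the separate, relaxed molecules of the two sides. The blind forecast of -28.0 kcal/mol for the reaction energy in electronic energy between the separate, relaxed molecules of the two sides at ωB97M-V/def2-TZVP//B3LYP-D3(BJ)/def2-SVP in the gas phase was 1.5 kcal/mol too high, which counts as a hit.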